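The azide `CC(C)(C)[N:8]=[N+:4]=[N-:6]` carries a tert-butyl group on N8, one end of its chain of three nitrogen atoms; N4 in the middle of that chain bears a formal positive charge, and N6 at the open end bears a formal negative charge. The alkyne `C[C:5]#[C:3]Br` has its triple bond between C5 and C3, with a methyl group on C5 and a bromine atom on C3, and neither of these two carbon atoms bears hydrogen. The product is `CC(C)(C)[n:8]1[n:4][n:6][c:3](Br)[c:5]1C`, with N8, N4, N6, C3 and C5 in a five-membered ring and no formal charge on any atom. As drawn, from left to right, this step is a 1,3-dipolar cycloaddition of an azide to an alkyne. Two new bonds form: N8-C5 joins the nitrogen bearing the tert-butyl group to the carbon bearing the methyl group, and N6-C3 joins the open end of the azide to the carbon bearing bromine. In the product, N8-N4 and N4-N6 are ring bonds in place of the two double bonds of the azide, and C5-C3 is a ring bond in place of the triple bond. Every barrier is taken from the separated molecules; the structures are the gas-phase ones throughout, and a solvent model is laid on them in single-point calculations; every barrier here is an electronic energy at B3LYP-D3(BJ)/def2-SVP. This step has a barrier of 17.6 kcal/mol in the gas phase and one of 18.4 kcal/mol in a conductor-like polarizable continuum model of acetonitrile; the shift with the change of medium is +0.8 kcal/mol. Among the steps counted for the class, 486 in all, the median shift of the barrier is +2.0 kcal/mol; eight of ten lie between +1.0 kcal/mol and +3.1 kcal/mol; this step is one of the counted; it lies below that span. Should a further step of the class come up, its barrier in the gas phase plus 2.0 kcal/mol stands for the one in the conductor-like model of acetonitrile; the margin on that is 1.1 kcal/mol (so far does the span reach from its median); that margin is on the change of medium alone; at 1.1 kcal/mol the margin is over half of the median's 2.0 kcal/mol: the rule says which way the barrier shifts rather than how far. Worked through for this step, 17.6 kcal/mol plus 2.0 kcal/mol equals 19.6 kcal/mol, beside 18.4 kcal/mol computed in the conductor-like model of acetonitrile, so that 1.2 kcal/mol lies between the two, outside the margin; without the 2.0 kcal/mol of the rule the gap is 0.8 kcal/mol, the smaller of the two: here the 2.0 kcal/mol takes the estimate further off.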